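Look at the groups on and next to the reacting atoms in this drawing: `CCC(=O)[N-:8][N+:9](C)=[CH2:6].C1CC1[C:3]#[CH:2]>>CCC(=O)[N:8]1[N:9](C)[CH2:6][C:3](C2CC2)=[CH:2]1`. The step drawn here, read from left to right, is a 1,3-dipolar cycloaddition of an azomethine imine to an alkyne.

Take the left side one molecule at a time. What do you find on the azomethine imine `[CH2:6]=[N+:9](C)[N-:8]C(=O)CC`? N8 carries the negative formal charge and a propanoyl group, attached through its carbonyl carbon. N9 carries the positive formal charge and a methyl group. C6 is a methylene end with two hydrogens, and a double bond joins it to N9.

And the alkyne `[CH:2]#[C:3]C1CC1`? C3 bears a cyclopropyl group, C2 bears a single hydrogen, and a triple bond joins the two.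

What stands on the right? You see one molecule, `CCC(=O)N1C=C(C2CC2)CN1C`, with no formal charges. It contains a five-membered ring with two adjacent nitrogens.

Which bonds are new? C6-C3 forms, joining the methylene carbon to the carbon that bears the cyclopropyl group. N8-C2 forms, joining the nitrogen that bears the propanoyl group to the carbon that bears the hydrogen.

Which bonds are gone? As drawn, no pair of bonded atoms comes apart entirely. One bond of each multiple bond is gone: C6-N9 drops to a single bond, and C3-C2, a triple bond in the alkyne, is a double bond in the product.

Energies, geometries and harmonic frequencies alike come from B3LYP-D3(BJ)/def2-SVP, gas phase; a reaction energy here is the product side's energy less the reactant side's, taken between the separate, relaxed molecules of the two sides; the class is one in which two molecules become one. This step's reaction energy is -64.0 kcal/mol in electronic energy and -59.6 kcal/mol with zero-point energy: a correction of +4.4 kcal/mol. Every vibration keeps some energy even at absolute zero, its zero-point energy; two molecules end as one, so free motion has turned into further vibrations, and the product side holds more zero-point energy. Class aside, over 22,029 computed steps in which two molecules become one, none larger than 28 non-hydrogen atoms, the middle one of the corrections is +4.5 kcal/mol; four in five stay between +3.4 kcal/mol and +5.6 kcal/mol; where no class is known, add 4.5 kcal/mol to the electronic reaction energy and keep a margin of 1.1 kcal/mol. That count is mostly of cycloadditions, though, and a whole class of any kind can lie outside its margin. Within the class, over 137 counted steps, the correction has its median at +4.4 kcal/mol; +4.0 kcal/mol to +4.7 kcal/mol holds four of five; the step told here stands inside that range. Knowing the class sharpens the estimate: add 4.4 kcal/mol to the electronic reaction energy of a further step to reach the one with zero-point energy, margin 0.4 kcal/mol (how far that range reaches from its median); the two margins come from how far the corrections scatter; the error of the level itself is in neither. This step by the coarser rule: -59.5 kcal/mol, against -59.6 kcal/mol from the calculation, a gap of 0.1 kcal/mol, inside that rule's margin of 1.1 kcal/mol. The class's rule on this step: -64.0 kcal/mol plus 4.4 kcal/mol gives -59.6 kcal/mol, which is the computed value to the tenth; on this step the class's rule is the closer of the two.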